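In `O=[S:3]1(=O)[CH2:6][CH:8]=[CH:7][CH:5]=[C:9](C2CC2)[CH2:10]1>>O=[S:3]=O.C1CC1[C:9](/[CH:5]=[CH:7]\[CH:8]=[CH2:6])=[CH2:10]`, what becomes of C6-S3 and C10-S3, and of the carbon chain between them?

The step drawn here, read from left to right, is a cheletropic loss of sulfur dioxide from a 2,7-dihydrothiepine 1,1-dioxide to a hexa-1,3,5-triene whose middle double bond is cis along the chain.

C6-S3 and C10-S3 are the two bonds that break. They are the two links from S3 to carbon in the seven-membered ring of the reactant, whose atoms run S3, C6, C8, C7, C5, C9, C10. S3 also carries two oxygens, and with those two bonds gone it stands free as sulfur dioxide. C6 and C10 are the reacting carbons, each a methylene group with two hydrogens. C6 is joined to C8, which carries one hydrogen; C10 is joined to C9, which carries the cyclopropyl group and no hydrogen. In the reactant C8-C7 and C5-C9 are the double bonds, and C6-C8, C7-C5 and C9-C10 are single. On the way to the triene, C6-C8, C7-C5 and C9-C10 each rise to a double bond. C8-C7 and C5-C9 each drop to a single bond. C6 and C10 become the two ends of the six-carbon chain, whose one branch is the cyclopropyl group on C9. No bond forms between atoms that were unconnected in the reactant.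

Every barrier here is an electronic energy at B3LYP-D3(BJ)/def2-SVP; as its zero a barrier has the reactant at its lowest located minimum; a solvent model enters by single points alone, on the geometries optimised in the gas phase. The barrier of this step is 20.8 kcal/mol in the gas phase, 21.0 kcal/mol in a conductor-like polarizable continuum model of toluene: the change of medium shifts the barrier by +0.2 kcal/mol. Across the 137 steps counted in this class, a median shift of +0.6 kcal/mol is found, and a span of +0.1 kcal/mol to +0.8 kcal/mol for eight of ten; this step, itself counted, lies within that span. For a further step that belongs to this class, to get the barrier in the conductor-like model of toluene, add 0.6 kcal/mol to the one in the gas phase; the margin on that is 0.5 kcal/mol, the farthest that the span runs from its median; the margin takes up the spread of the shift: how near a continuum model comes to a real solvent is another matter; the margin of this class is larger than half of its median shift (0.5 kcal/mol against 0.6 kcal/mol): in eight of ten counted steps the barrier shifts the same way, by +0.1 kcal/mol at one end and +0.8 kcal/mol at the other. Taking this step as the case, 20.8 kcal/mol plus 0.6 kcal/mol is 21.4 kcal/mol, beside 21.0 kcal/mol computed in the conductor-like model of toluene, a distance of 0.4 kcal/mol, inside the margin; the barrier in the gas phase, left as it is, lies 0.2 kcal/mol from the value computed in the conductor-like model of toluene: nearer than the rule's estimate. B3LYP-D3(BJ)/def2-SVP puts this step's gas-phase barrier too low: on the same geometries ωB97M-V/def2-TZVP gives 37.5 kcal/mol.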